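In `O=C(c1ccc([C:5]#[N+:2][S-:6])cc1)C(F)(F)F.CO[CH:1]=[CH2:4]>>CO[C@@H:1]1[S:6][N:2]=[C:5](c2ccc(C(=O)C(F)(F)F)cc2)[CH2:4]1` two bonds form, C5-C4 and S6-C1. C5-N2 goes from a triple bond to a double bond, and C4-C1 drops to a single bond. The step drawn here, read from left to right, is a 1,3-dipolar cycloaddition of a nitrile sulfide to an alkene. Partner A is `O=C(c1ccc([C:5]#[N+:2][S-:6])cc1)C(F)(F)F`, which bears N2, C5 and S6, and partner B is `[CH2:4]=[CH:1]OC`, which bears C1 and C4.

A methoxy group sits on C1, and C4 is a methylene end. C5 carries the benzene ring whose para position holds the trifluoroacetyl group, while S6 has the formal negative charge and N2 the formal positive one. The product holds a five-membered ring. Do the new bonds arise in a single event, and which partner gives electrons?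

How long are the forming bonds at the saddle point? The optimised structure has C5-C4 at 2.25 Å and S6-C1 at 3.04 Å at the transition state. The product end has C5-C4 at 1.52 Å at the product end of the path and S6-C1 at 1.88 Å.

The bonds can also be followed by order and charge: charges are IAO charges and bond orders are Wiberg bond orders in the IAO basis, at B3LYP-D3(BJ)/def2-SVP. How far has each new bond come? C5-C4 has covered 28% of the way to its product bond order at the transition state, and S6-C1 has covered 16% of the way to its product bond order. And the sequence of the two? Along the path S6-C1 lags behind C5-C4.

Where does the saddle point lie between the two ends? This is an early transition state, and the two forming bonds have made 22% of their change in bond order on average at the transition state. Is there one event on this path, or are there several? Along the path the bonds change in one stage.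

Which partner gives electrons? Partner B has given up 0.10 e of charge at the transition state, and partner A has taken up 0.10 e of charge at the transition state. The frontier orbitals point the same way: the gap from the HOMO of partner B to the LUMO of partner A at B3LYP-D3(BJ)/def2-SVP, 2.9 eV, is smaller than the gap from the HOMO of partner A to the LUMO of partner B at B3LYP-D3(BJ)/def2-SVP, 7.0 eV.

Energies come next. Unless something else is named, an energy here is a free energy (harmonic, 1 atm) at ωB97M-V/def2-TZVP on geometries from B3LYP-D3(BJ)/def2-SVP in the gas phase, and a barrier is counted from the complex of the two partners. What does it cost to bend each partner into shape? The electronic distortion energy of partner B at B3LYP-D3(BJ)/def2-SVP in the gas phase, 5.8 kcal/mol, is smaller than that of partner A, 12.3 kcal/mol.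

How high is the barrier? The calculation gives a barrier of 16.1 kcal/mol in free energy (harmonic, 1 atm) above the complex of the two partners at ωB97M-V/def2-TZVP//B3LYP-D3(BJ)/def2-SVP in the gas phase.

Where does the step end? The path closes with a -40.3 kcal/mol reaction energy in free energy (harmonic, 1 atm) between the minima at the two ends of the path at ωB97M-V/def2-TZVP//B3LYP-D3(BJ)/def2-SVP in the gas phase.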